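In `N#Cc1ccc([C:4]#[N+:1][N-:2][C:9](c2ccccc2)=[O:5])cc1>>N#Cc1ccc(-[c:4]2[n:1][n:2][c:9](-c3ccccc3)[o:5]2)cc1`, the bond C4-O5 has to be made, while the bonds N2-C9, C4-N1 and C9-O5 have to change their order. The step drawn here, read from left to right, is a ring closure of an N-acyl nitrile imine to a 1,3,4-oxadiazole. The reactant is a neutral molecule built around an open chain of five atoms, C4, N1, N2, C9 and O5, with a formal positive charge on N1 and a formal negative charge on N2. C4 is joined to N1 by a triple bond, and N1 is joined to N2 by a single bond. N2 is singly bonded to C9, and C9 holds O5 by a double bond as a carbonyl oxygen. C4 and O5 are the two ends of the chain, and O5 has C9 as its sole neighbour. Beyond the chain, C4 bears a benzene ring with a cyano group para to C4, and C9 bears an unsubstituted phenyl group. None of the five chain atoms carries hydrogen. Reactant and product contain the same atoms, and no fragment leaves. One bond forms in the step: C4-O5 closes a five-membered ring, and O5 now bears both C4 and C9. Written with localised bonds, the ring has two double bonds: N2-C9 rises to a double bond, and C4-N1 drops from a triple to a double bond. C9-O5 drops to a single bond. The formal charges on N1 and N2 are gone. C4 keeps its cyano-bearing benzene ring, and C9 keeps its phenyl group. Both barriers count from the reactant at its lowest located minimum, at B3LYP-D3(BJ)/def2-SVP in the gas phase, with geometries and harmonic frequencies of that level; in this class one molecule passes through the saddle point. Vibrations keep half a quantum each even at absolute zero: the zero-point energy; its change on the way to the saddle point goes into the barrier. In electronic energy 6.2 kcal/mol, with zero-point energy 5.7 kcal/mol: this reaction's correction comes to -0.5 kcal/mol. 97 reactions of the class are counted: their median correction is -0.4 kcal/mol, and four of five run from -0.5 kcal/mol to -0.3 kcal/mol. Among these reactions a correction of -0.4 kcal/mol brought the electronic barrier to the one with zero-point energy, within a margin of 0.1 kcal/mol, in at least four cases in five. What the median correction gives here, 5.8 kcal/mol, misses the computed 5.7 kcal/mol by 0.1 kcal/mol: inside the margin.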